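In `C[C:9](=O)[O:2]O[C:1](N)=[O:3]` a peroxide link joins two acyl-type carbons. On one side sits C9, which carries a methyl group and a carbonyl oxygen and is bonded to the peroxide oxygen O2. On the other side sits C1, which carries an amino group and the carbonyl oxygen O3 and is bonded to the second peroxide oxygen. The product `C[C:9](=O)[O:3][C:1]1(N)O[O:2]1` keeps the oxygen-oxygen bond but places it in a three-membered ring made of C1 and the two peroxide oxygens. The acetyl group is now held by O3.

Reading the two drawings against each other gives the bond changes. C1-O2 forms and closes the small ring. C9-O3 forms and C9-O2 breaks, so the acetyl carbon passes from one oxygen to the other. C1-O3 drops to a single bond. At the saddle point the reacting atoms C1, O2, C9 and O3 form a ring of four atoms.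

How high is the barrier for such an acyl shift, and how far does the figure depend on the level at which it is evaluated? The convention comes before any number: barriers are counted from the minimum at the reactant end of the path; unless something else is named they are given in electronic energy, in the gas phase, at B3LYP-D3(BJ)/def2-SVP. Every other level treated below is a single point on the structures optimised there.

For the whole set of levels, the barrier in electronic energy above the minimum at the reactant end of the path in the gas phase, always with the saddle point and the minima on both sides as optimised at B3LYP-D3(BJ)/def2-SVP, comes to 53.4 kcal/mol at B3LYP-D3(BJ)/def2-SVP, 54.3 kcal/mol at B3LYP/def2-SVP, 55.2 kcal/mol at M06-2X/def2-TZVP and 52.5 kcal/mol at ωB97M-V/def2-TZVP.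

The two levels that share the geometry's basis set differ in one term only, and at B3LYP-D3(BJ)/def2-SVP, in electronic energy, the D3(BJ) dispersion term moves the barrier, counted from the minimum at the reactant end of the path, by 0.9 kcal/mol, which counts as about the same. The endpoints of the path are separated there by a 32.4 kcal/mol reaction energy in electronic energy between the minima at the two ends of the path at B3LYP-D3(BJ)/def2-SVP in the gas phase.

Next come the two levels with the other basis set. For one of them, in electronic energy in the gas phase, the change from B3LYP-D3(BJ)/def2-SVP to M06-2X/def2-TZVP//B3LYP-D3(BJ)/def2-SVP raises the barrier, counted from the minimum at the reactant end of the path, by 1.8 kcal/mol. The product minimum is placed by a 28.9 kcal/mol reaction energy in electronic energy between the minima at the two ends of the path at M06-2X/def2-TZVP//B3LYP-D3(BJ)/def2-SVP in the gas phase.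

For the remaining level the endpoints are separated by a 29.3 kcal/mol reaction energy in electronic energy between the minima at the two ends of the path at ωB97M-V/def2-TZVP//B3LYP-D3(BJ)/def2-SVP in the gas phase. As for its barrier, in electronic energy in the gas phase, the change from B3LYP-D3(BJ)/def2-SVP to ωB97M-V/def2-TZVP//B3LYP-D3(BJ)/def2-SVP moves the barrier, counted from the minimum at the reactant end of the path, by 0.9 kcal/mol, which counts as about the same.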